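`CC1(C)CCC[C@]2(C)[C@@H](c3ccoc3)[C:3](=[O:1])[C@@H]3O[C@]312.[RuH2:4]<-1<-2(<-[NH:5](CC[P]1(C(C)C)C(C)C)CC[P]2(C(C)C)C(C)C)<-[C-]#[O+]`

Ruthenium Ru4 carries the hydride H4 and a further hydride, and its partner in this step is an epoxy ketone with a furan ring attached to its carbocycle: `CC1(C)CCC[C@]2(C)[C@@H](c3ccoc3)[C:3](=[O:1])[C@@H]3O[C@]312.[RuH2:4]<-1<-2(<-[NH:5](CC[P]1(C(C)C)C(C)C)CC[P]2(C(C)C)C(C)C)<-[C-]#[O+]>>CC1(C)CCC[C@]2(C)[C@@H](c3ccoc3)[C@@H:3]([O-:1])[C@@H]3O[C@]312.[RuH+:4]<-1<-2(<-[NH:5](CC[P]1(C(C)C)C(C)C)CC[P]2(C(C)C)C(C)C)<-[C-]#[O+]`

At the start Ru4 holds carbon monoxide and an amine pincer with two diisopropylphosphino arms. Arrows in the drawing mark ligands that give both electrons of the bond. The two molecules lie together as one complex at the start. The energies and coordinates were computed with a neural network potential, OrbMol v2. The carbonyl carbon C3 lies between an epoxide carbon and the ring carbon that bears the furan, and O1 sits on C3 alone. The amine nitrogen N5 bears H5, and the drawn end leaves H5 in that place. What happens here is the shift of a hydride from a pincer complex of ruthenium to a carbonyl group, as far as the ion pair. As drawn, C3-H4 forms, and Ru4-H4 breaks; though it is not drawn, at the end H4 is still held by Ru4 as well. This is one step of the cycle, from a complex taken as already formed. The step ends at an ion pair, in which O1 is held by H5 on N5.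

The forecaster had the structures, the type of step, the method and a remark on the start, but no number. The forecaster placed H4 opposite the other hydride and judged the Ru4-H4 bond weak and H4 strongly hydridic. It reasoned that the phosphine arms and the amine kept the metal a good donor despite the pull of the carbon monoxide, which pointed to a low intrinsic barrier. It judged C3 activated by the adjacent strained epoxide, whose electronegative oxygen made the carbonyl more electrophilic, yet it charged a cost for fitting the isopropyl groups against a crowded ring system with the furan and a quaternary centre. It expected H5 to hydrogen-bond to O1 as charge built there, and it took this contact as the main stabilisation of separated charge in the gas phase. It also reasoned that the pair stayed tight, that the cationic fragment offered an open site to the alkoxide, and that the ion pair was therefore only modestly uphill. From a slightly endothermic step it expected a somewhat late saddle point, with Ru4-H4 stretched and C3-H4 still well longer than a finished bond.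

OrbMol v2 was fitted to ωB97M-V/def2-TZVPD, and a small network taught at that level on like steps corrected the electronic energies. Electronic energies include no zero-point energy, and a hydrogen moves in this step. Values are gas-phase electronic energy, counted from the starting form. The calculation puts on this path a 5.4 kcal/mol barrier. The start is one located arrangement of the partners, in one conformer, which need not be the lowest. The guess for the barrier, 11.0 kcal/mol, came out 5.6 kcal/mol too high. The step ends 1.3 kcal/mol above its start. For end minus start the forecast was 3.0 kcal/mol, 1.7 kcal/mol too high.

The geometry of the saddle point centres on H4, held between the metal and the carbonyl carbon. C3-H4 is 1.62 Å in the transition state, and Ru4-H4 is 1.76 Å in the transition state. The guess of 1.62 Å for C3-H4 at the saddle point met the computed value. The forecast of 1.83 Å for Ru4-H4 at the saddle point ended up 0.07 Å too long. Along the path of the moving hydrogen, the angle Ru4-H4-C3 measures 148° in the transition state. On the acceptor side, at the saddle point O1-C3 is 1.25 Å. Around the pincer, Ru4-N5 comes to 2.18 Å at the transition state. On the amine side, at the transition state O1···H5 comes to 2.07 Å, and at the saddle point N5-H5 stands at 1.03 Å. At the transition state the angle N5-H5-O1 comes to 145°. Bond lengths at the start and the end are left out, as too few were checked.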